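What can be said about this barrier before anything is computed for this molecule? Start with the drawings. The reactant is `C[CH2:6][CH:5](O)[C:4](C)(C)[O:3]O`, the product `C[CH2:6][C:4](C)(C)[CH:5](O)[O:3]O`. In the reactant, C4 carries two methyl groups and the hydroperoxy oxygen O3. Its neighbour C5 carries a hydroxyl group and the methylene carbon C6 of an ethyl group. In the product the two substituents have changed places: C6 now sits on C4, and O3 sits on C5. So two bonds form and two break. C4-C6 forms and C5-O3 forms, while C5-C6 breaks and C4-O3 breaks. The bond between C4 and C5 is drawn the same on both sides. The four reacting atoms make a ring of four atoms at the transition state.

A swap of this sort has relatives that have been put through the same treatment. What makes them one group?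

The members of the class share this much: C4-C6 and C5-O3 form, and C5-C6 and C4-O3 break, from one reactant molecule, in the RGD1 data set, computed anew at B3LYP-D3(BJ)/def2-SVP. Nothing else is shared by rule. The numbers of the class are counted over the 57 reactions of this class from the RGD1 data set that we have computed anew, each with a path of our own that joins its two ends.

A word on conventions comes next: energies are given in electronic energy at ωB97M-V/def2-TZVP//B3LYP-D3(BJ)/def2-SVP in the gas phase, unless something else is named, and a barrier is counted from the minimum at the reactant end of the path.

How close does such a collection come when it is asked about one of its own? The test yields a mean absolute error of 4.1 kcal/mol for the card's own estimate of the barrier in electronic energy (the median of the other members), each member left out in turn.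

Where does the collection itself sit? The anchor is a median barrier of the class of 86.7 kcal/mol in electronic energy above the minimum at the reactant end of the path. Toward the upper end stands a 90th-percentile barrier of the class of 93.4 kcal/mol.

Now the question for the hydroperoxide in hand. For it, the class card's estimate of 86.7 kcal/mol for the barrier in electronic energy above the minimum at the reactant end of the path at ωB97M-V/def2-TZVP//B3LYP-D3(BJ)/def2-SVP in the gas phase, made without this reaction, came out 6.0 kcal/mol too high.

The saddle point located for this molecule itself gives a barrier of 80.7 kcal/mol in electronic energy above the minimum at the reactant end of the path at ωB97M-V/def2-TZVP//B3LYP-D3(BJ)/def2-SVP in the gas phase. From one end of the path to the other, the computed change is a reaction energy of -3.0 kcal/mol in electronic energy between the minima at the two ends of the path at ωB97M-V/def2-TZVP//B3LYP-D3(BJ)/def2-SVP in the gas phase.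

How do the four distances in the ring come out? The oxygen has two of them. Across the relatives there is a median C4-O3 length of 2.18 Å at the transition states of the class and a 90th-percentile C4-O3 length of 2.46 Å. On the other side of the oxygen's move there is a median C5-O3 length of 2.38 Å and a 90th-percentile C5-O3 length of 2.48 Å.

The same kind of forecast can be made for the lengths in this molecule. For the bond that lets the oxygen go, the class card's estimate of 2.17 Å for C4-O3 at the transition state, made without this reaction, came out 0.17 Å too short. For the bond that takes it up, the class card's estimate of 2.38 Å for C5-O3 at the transition state, made without this reaction, came out 0.07 Å too short. The ethyl group's carbon has its own pair. For the bond it leaves, the class card's estimate of 2.23 Å for C5-C6 at the transition state, made without this reaction, came out 0.17 Å too long. For the bond it makes, the class card's estimate of 2.16 Å for C4-C6 at the transition state, made without this reaction, came out 0.03 Å too long.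

The optimised saddle point of this reaction has 2.13 Å for C4-C6 and 2.45 Å for C5-O3 and 2.06 Å for C5-C6 and 2.34 Å for C4-O3 at the transition state.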